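Start with what the drawn molecules carry at their reacting atoms. The dipole `[CH2:6]=[NH+:7][CH2-:3]` has N7 in the middle, and its two carbon ends, C3 and C6, hold hydrogens alone. The alkene `COC(=O)O[CH:5]=[C:8](C)C` has two unlike ends: C5 holds one hydrogen and the methoxycarbonyloxy group, joined through oxygen, while C8 holds two methyl groups.

Which bonds change? The reaction as drawn is `[CH2:6]=[NH+:7][CH2-:3].COC(=O)O[CH:5]=[C:8](C)C>>COC(=O)O[C@@H:5]1[CH2:6][NH:7][CH2:3][C:8]1(C)C`. C6-C5 forms and C3-C8 forms. C5-C8 drops to a single bond, and so does C6-N7. In the product `COC(=O)O[C@@H:5]1[CH2:6][NH:7][CH2:3][C:8]1(C)C` a ring of five atoms has closed: N7 stands between C3 and C6, C6 is joined to C5, C5 to C8, and C8 back to C3. The methoxycarbonyloxy group stays on C5, and both methyl groups stay on C8.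

Where, then, is the fork? Both paths form these two bonds and reach this same product. They differ by name, exo and endo, and the methoxycarbonyloxy group is the reference group for that name.

What should separate them? The forecaster reasoned that the dipole would offer hydrogens alone to the alkene in either orientation. It judged that the two methyl groups would weigh alike on both paths. The forecaster argued that the endo arrangement would bring the oxygens of the methoxycarbonyloxy group close to N7 and its hydrogen. That contact should give a weak electrostatic attraction, and the exo arrangement would forgo it. The forecaster expected that the endo path would win, and it guessed a figure for the gap.

Unless the sentence names something else, read every energy as electronic energy at ωB97M-V/def2-TZVP on geometries from B3LYP-D3(BJ)/def2-SVP in the gas phase and every barrier as measured from the separated molecules. The blind forecast that the endo path would have the lower barrier does not hold: the barrier in electronic energy above the separated molecules at ωB97M-V/def2-TZVP//B3LYP-D3(BJ)/def2-SVP in the gas phase on the endo path, 4.1 kcal/mol, is higher than that on the exo path, 2.3 kcal/mol. Turning to the size of the gap, the blind forecast of 1.5 kcal/mol for the gap by which the endo path would lie below the other, both barriers taken in electronic energy above the separated molecules at ωB97M-V/def2-TZVP//B3LYP-D3(BJ)/def2-SVP in the gas phase, came out 3.3 kcal/mol too large.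

Which path comes out ahead, then, and by how much? The exo path is favoured over the endo path, of the paths computed. In figures, the barrier in electronic energy above the separated molecules at ωB97M-V/def2-TZVP//B3LYP-D3(BJ)/def2-SVP in the gas phase of the endo path lies 1.8 kcal/mol above that of the exo path. A second pair of barriers stands beside these: the barrier in electronic energy above the separated molecules at B3LYP-D3(BJ)/def2-SVP in the gas phase on the exo path, 0.0 kcal/mol, and that on the endo path, 0.0 kcal/mol, are about the same.

What of the far end of the reaction? The reaction energy in electronic energy between the separate, relaxed molecules of the two sides at ωB97M-V/def2-TZVP//B3LYP-D3(BJ)/def2-SVP in the gas phase on the exo path, -73.1 kcal/mol, and that on the endo path, -73.1 kcal/mol, are about the same.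

What do the two saddle points look like? At each transition state the reacting atoms form a ring of five atoms, and the two new bonds are still open. The calculation has lengths of 2.48 Å for C6-C5 and 2.44 Å for C3-C8 at the exo transition state. The endo path comes with lengths of 2.48 Å for C6-C5 and 2.51 Å for C3-C8 at the endo transition state.

How far have the bonds come on each path? The bond orders are of Wiberg's kind, in the IAO basis, at B3LYP-D3(BJ)/def2-SVP. The two paths are about the same in the C6-C5 distance, the share of its change in bond order that C6-C5 has made and the share of its change in bond order that C3-C8 has made, all at the transition state. Within the exo path, at the exo transition state, C3-C8 and C6-C5 are about equally far along. The endo path gives the matching statement: at the endo transition state, C6-C5 and C3-C8 are about equally far along. As for the position along the path, the transition state is early in both paths.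

One distance remains to set side by side, the one that joins the methylene end C3 to the carbon with the two methyl groups. There the optimised structures give this contrast: C3-C8 at the endo transition state, 2.51 Å, is longer than that bond at the exo transition state, 2.44 Å.

Does the C3-C8 distance at the transition state go along with the barrier?

In this pair the lower barrier in electronic energy above the separated molecules at ωB97M-V/def2-TZVP//B3LYP-D3(BJ)/def2-SVP in the gas phase goes with the shorter C3-C8 distance at the transition state.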